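Start with what is drawn. The reactant `C[C:7]1=[N:9][NH:8][CH:6](C)[CH:5]1C` is a five-membered ring holding two adjacent nitrogens, N8 and N9, and three carbons, C5, C6 and C7. Each ring carbon bears a methyl group. N8 bears a hydrogen and is joined to C6. C7 is drawn with a double bond to N9. C5 and C6 are the two saturated ring carbons, and they are neighbours. With labels the ring is `C[C:7]1=[N:9][NH:8][CH:6](C)[CH:5]1C`.

The product `C/[CH:5]=[C:7](C)\[N:9]=[NH+:8]/[CH-:6]C` is an open chain. C6-C5 breaks, and nothing new is joined in return. C5-C7 and N8-N9 rise to double bonds and C7-N9 drops to a single bond. In the drawing N8 keeps its hydrogen and takes a formal positive charge, while C6 takes a formal negative charge and keeps its methyl group. The reacting atoms are the five ring atoms themselves.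

What would one make of this from the structures alone? The forecaster reasoned that the opening has to pay for a carbon-carbon single bond and for separating charge with nothing around to steady either end. It thought that the methyl group on C6 would give the carbanion no help, and that the conjugation in the open chain would repay only part of the cost. The product was therefore expected to lie high above the ring, so the transition state should look like the product and come late. The forecaster pictured a single stretch of the bond with the ends turning, and it expected no intermediate on the way. The barrier was expected to be large.

Now follow the path from the ring end. Two conventions come in here: unless something else is named, an energy here is an electronic energy at B3LYP-D3(BJ)/def2-SVP in the gas phase, and a barrier is counted from the minimum at the reactant end of the path, and bond orders are Wiberg bond orders in the IAO basis and charges are IAO charges. The thing to watch is the gap between the two saturated carbons. Where the stretch opens, at 1% of the stretch of the path in which the bonds change the electronic energy at B3LYP-D3(BJ)/def2-SVP in the gas phase is 22.4 kcal/mol above the minimum at the reactant end of the path, with C6-C5 at 1.72 Å (bond order 0.93).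

Next, look at the same pair of carbons near the top of the profile. There, at 50% of that stretch the energy is 55.6 kcal/mol, with C6-C5 at 2.58 Å (bond order 0.35). As for the saddle point itself, the transition state comes at 48% of the stretch of the path in which the bonds change.

How high is the climb? The calculation gives a barrier of 55.6 kcal/mol in electronic energy above the minimum at the reactant end of the path at B3LYP-D3(BJ)/def2-SVP in the gas phase. On the same geometries it gives a barrier of 63.6 kcal/mol in electronic energy above the minimum at the reactant end of the path at ωB97M-V/def2-TZVP//B3LYP-D3(BJ)/def2-SVP in the gas phase.

That leaves the three verdicts. On the height: the blind forecast of 50.0 kcal/mol for the barrier in electronic energy above the minimum at the reactant end of the path at B3LYP-D3(BJ)/def2-SVP in the gas phase came out 5.6 kcal/mol too low. On the position of the saddle point: the blind forecast that the transition state would be late holds: judged by how far the bond changes have come, the transition state is late. On the course of the path: the forecast that the path would run in one stage holds: along the path the bonds change in one stage.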